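Student: How close does a forecast made from the bare structures come to the calculated transition state of this step?

Tutor: Begin with what the forecaster had in front of it. It could see the two structures, the bonds that change, the level of theory, the medium and what was asked. It could see no number of the calculation: no energy, no distance, no bond order. Let us start from the same place. The reaction as drawn is `c1ccc([N-:1][N+:3]#[CH:5])cc1.CS(=O)(=O)[C:2](C)=[CH2:6]>>CS(=O)(=O)[C@:2]1(C)[CH:5]=[N:3][N:1](c2ccccc2)[CH2:6]1`.

As drawn, from left to right, this step is a 1,3-dipolar cycloaddition of a nitrile imine to an alkene.

Partner A is `[CH:5]#[N+:3][N-:1]c1ccccc1`, which bears N1, N3 and C5, and partner B is `[CH2:6]=[C:2](C)S(C)(=O)=O`, which bears C2 and C6.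

Read the drawing slowly, from left to right. In partner A a phenyl ring sits on N1, N1 is joined to N3, and N3 is joined by a triple bond to C5, which carries one hydrogen. N1 is drawn with a formal negative charge and N3 with a formal positive one. In partner B a double bond joins C2 to C6. C6 is a methylene end, and C2 carries a methyl group and a methanesulfonyl group. On the right of the arrow C5 is joined to C2 and N1 is joined to C6, so a ring of five atoms stands there: C2, C5, N3, N1 and C6. Two bonds form, C5-C2 and N1-C6, and C2-C6 drops to a single bond. C5-N3 is drawn triple on the left and double on the right.

Now follow the forecaster's reasoning from that drawing. The forecaster reasoned that the methanesulfonyl group on C2 would pull electron density out of the double bond. It reasoned that C6 would then be the electron-poor end. N1 was thought to be the most nucleophilic end of partner A, so the forecaster expected N1-C6 to be the tighter of the two contacts at the transition state. The forecaster expected the methyl group and the sulfonyl group on C2 to impede the approach of C5; it expected that distance to stay long. The forecaster judged that closing C5 onto a doubly substituted carbon would cost energy. It reasoned that the polarity match would be the less favourable of the two possible regiochemistries, a mistake on its own premises, since joining a nucleophilic N1 to an electron-poor C6 would be the better match. It expected both points to raise the barrier counted from the complex of the two partners. The forecaster concluded that the transition state would be central, with both new bonds partly formed and the ring still open.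

Now take the calculation, one item at a time, beginning with the contact between the nitrogen end and the methylene end. The optimised structure has an N1-C6 distance of 2.36 Å at the transition state. The forecast of 2.15 Å for N1-C6 proved 0.21 Å too short.

The carbon-carbon contact comes next. Here the optimised structure has a C5-C2 distance of 2.29 Å. The forecast of 2.40 Å for C5-C2 proved 0.11 Å too long, which counts as a hit. The guess that N1-C6 would be the tighter of the two contacts does not hold: C5-C2 is slightly shorter.

For scale, the ring drawn on the right carries a C5-C2 distance of 1.52 Å at the product end of the path and an N1-C6 distance of 1.46 Å.

Next comes the height of the climb to that structure. Unless the sentence names something else, read every energy as electronic energy at ωB97M-V/def2-TZVP on geometries from B3LYP-D3(BJ)/def2-SVP in the gas phase and every barrier as measured from the complex of the two partners. The calculation arrives at an 8.6 kcal/mol barrier at ωB97M-V/def2-TZVP//B3LYP-D3(BJ)/def2-SVP in the gas phase, in electronic energy, above the complex of the two partners. The blind forecast of 16.0 kcal/mol for the barrier in electronic energy above the complex of the two partners at ωB97M-V/def2-TZVP//B3LYP-D3(BJ)/def2-SVP in the gas phase proved 7.4 kcal/mol too high.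

The step as a whole comes with a -60.3 kcal/mol reaction energy at ωB97M-V/def2-TZVP//B3LYP-D3(BJ)/def2-SVP in the gas phase, in electronic energy, between the minima at the two ends of the path.

Which pair of frontier orbitals stands closer? The gap from the HOMO of partner B to the LUMO of partner A at B3LYP-D3(BJ)/def2-SVP, 6.2 eV, is larger than the gap from the HOMO of partner A to the LUMO of partner B at B3LYP-D3(BJ)/def2-SVP, 4.9 eV.

How much charge crosses between the partners on the way up? The bond orders are of Wiberg's kind, in the IAO basis and the charges are IAO charges, at B3LYP-D3(BJ)/def2-SVP. Partner A has given up 0.10 e of charge at the transition state, and partner B has taken up 0.10 e of charge at the transition state.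

Look at the bonds themselves next. The two new contacts carry a bond order of 0.26 for C5-C2 at the transition state and a bond order of 0.24 for N1-C6. The bonds already present in the partners show a bond order of 2.14 for C5-N3, a bond order of 1.63 for C2-C6 and a bond order of 1.42 for N3-N1.

How much of the change has happened at that point? C5-C2 stands at 25% of its change in bond order, and N1-C6 stands at 24% of its change in bond order. At the transition state, C5-C2 and N1-C6 are about equally far along, with a synchronicity of 0.98 at the transition state. The two forming bonds have made 25% of their change in bond order on average at the transition state. The path has a single stage. The blind forecast that the transition state would be central does not hold: the transition state is early.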